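`CC(N)([CH:9](N)[OH:1])[CH:6]=[O:8]`

Six atoms make up the ring in which everything changes: C9, H9, C6, O8, H1 and O1. The ring is bridged by the quaternary carbon that carries both C9 and C6, although that carbon is no member of it and keeps all its bonds. The reactant is `CC(N)([CH:9](N)[OH:1])[CH:6]=[O:8]`, the product `CC(N)([C:9](N)=[O:1])[CH2:6][OH:8]`.

What has to happen between the two drawings? In the reactant C9 bears an amino group, the hydrogen H9 and the hydroxyl group made of O1 and H1. C6 is the carbon of an aldehyde group, doubly bonded to O8. In the product both hydrogens sit on the other arm of the molecule. C9-H9 breaks and C6-H9 forms. O1-H1 breaks and O8-H1 forms. C9-O1 rises to a double bond, and C6-O8 drops to a single bond. An amide group stands where the amino alcohol carbon was, and a primary alcohol where the aldehyde was.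

Two hydrogens change places in one step, one between carbons and one between oxygens. How do the four distances look at the saddle point? The calculation gives lengths of 1.55 Å for C9-H9 and 1.01 Å for O1-H1 and 1.43 Å for C6-H9 and 1.74 Å for O8-H1 at the transition state.

Distances alone do not say what share of its change each bond has made. A common scale is needed: by bond order is meant the Wiberg bond order in the IAO basis, by charge the IAO charge, at B3LYP-D3(BJ)/def2-SVP on the data set's geometries.

How far has the hydrogen between the carbons come? On the bond that breaks, C9-H9 has made 60% of its change in bond order at the transition state. On the bond that forms, C6-H9 has made 49% of its change in bond order.

And the hydrogen between the oxygens? Here O1-H1 has made 12% of its change in bond order, and O8-H1 has made 11% of its change in bond order. Set against the carbon side, C9-H9 is further along than O1-H1 at the transition state, and at the transition state, C6-H9 is further along than O8-H1.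

Have the two carbon-oxygen bonds responded to the hydrogen between the carbons? The calculation gives a bond order of 1.48 for C6-O8 at the transition state and a bond order of 1.15 for C9-O1.

What kind of hydrogen is H9 in this picture, and what kind is H1? The calculation finds a charge of -0.02 e on H9 and a charge of 0.35 e on H1.

Which side does the saddle point look like as a whole? Counted over the ring, on average the four forming and breaking bonds stand at 33% of their change in bond order, and this is an early transition state.

Now the energies, with the convention said once: energies are given in electronic energy at B3LYP-D3/TZVP in the gas phase, unless something else is named, and a barrier is counted from the reactant as the data set optimised it on its own. The RGD1 data set gives the energies, at B3LYP-D3/TZVP; ours, on the set's geometries, are the bond orders and charges, at B3LYP-D3(BJ)/def2-SVP; the set assigned the saddle point to this reaction with a trained classifier, and it reports no path followed from it at a DFT level. The data set lists this step in the opposite direction: the side told here as the reactant is the one that it lists as the product, and the barrier told here is counted from the data set's own energies of the saddle point and of that side.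

How high is the climb? The calculation gives a barrier in electronic energy at B3LYP-D3/TZVP in the gas phase (above the reactant as the data set optimised it on its own) that comes to 43.8 kcal/mol.

How do the amino alcohol with its aldehyde and the amide with its alcohol compare? The calculation gives a reaction energy in electronic energy at B3LYP-D3/TZVP in the gas phase (between the molecules of the two sides, each as the data set optimised it on its own) that comes to -23.5 kcal/mol.

What does the way back cost? For it the calculation gives a reverse barrier of 67.2 kcal/mol in electronic energy at B3LYP-D3/TZVP in the gas phase (above the product as the data set optimised it on its own).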